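Student: What is the barrier of this allyl shift, when one saddle point seems to carry several numbers?

Tutor: Start with the drawing. In `[CH2:1]=[CH:13][CH2:8][O:12][c:11]1[cH:2][cH:5][c:10](-c2ccc(Br)cc2)[cH:3][cH:6]1` the oxygen O12 sits on the ring carbon C11 and carries an allyl chain: C8 is bonded to O12, C13 comes next, and C1 is the alkene end. The ring neighbours of C11 are C2 and C6, each bearing a hydrogen, and C10, across the ring from C11, carries a bromophenyl group. In the dienone `[CH2:8]=[CH:13][CH2:1][C@@H:2]1[CH:5]=[C:10](c2ccc(Br)cc2)[CH:3]=[CH:6][C:11]1=[O:12]`, C1 is bonded to C2 and O12 is a carbonyl oxygen on C11. So C2-C1 forms and O12-C8 breaks, while C11-O12 and C8-C13 rise to double bonds and C13-C1 drops to a single bond. Six atoms make up the chair ring of the transition state: C2, C1, C13, C8, O12 and C11.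

The forecaster reasoned that the ring would pay a penalty on becoming a dienone. It expected the new carbon-oxygen double bond and the new C2-C1 bond to offset that penalty. It thought that the bromophenyl group on C10 would add a little stabilisation through conjugation. The forecaster concluded that the dienone should lie slightly below the starting ether. For the barrier, the forecaster expected the cost to come from partial loss of the ring's stabilisation and from breaking the O12-C8 link.

One convention comes next: what follows is electronic energy at ωB97M-V/def2-TZVP on geometries from B3LYP-D3(BJ)/def2-SVP in the gas phase wherever nothing else is named, with each barrier counted from the reactant at its lowest located minimum. The saddle point carries a barrier of 40.7 kcal/mol in electronic energy above the reactant at its lowest located minimum at ωB97M-V/def2-TZVP//B3LYP-D3(BJ)/def2-SVP in the gas phase. The blind forecast of 33.0 kcal/mol for the barrier in electronic energy above the reactant at its lowest located minimum at ωB97M-V/def2-TZVP//B3LYP-D3(BJ)/def2-SVP in the gas phase came out 7.7 kcal/mol too low.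

Now go through the kinds of energy. Adding the vibrational ground state, the calculation has a barrier of 39.2 kcal/mol in electronic energy with zero-point energy above the reactant at its lowest located minimum at ωB97M-V/def2-TZVP//B3LYP-D3(BJ)/def2-SVP in the gas phase. Going from electronic energy to enthalpy at B3LYP-D3(BJ)/def2-SVP in the gas phase lowers the barrier, counted from the reactant at its lowest located minimum, by 1.8 kcal/mol. Free energy comes next, and the saddle point stands at a barrier of 40.2 kcal/mol in free energy (harmonic, 1 atm) above the reactant at its lowest located minimum at ωB97M-V/def2-TZVP//B3LYP-D3(BJ)/def2-SVP in the gas phase. The treatment of low modes after Grimme gives each vibration an entropy between that of a harmonic oscillator and that of a free rotor, the softer vibration lying closer to the rotor, while zero-point energy and enthalpy stay harmonic. Treated that way, the saddle point has a barrier of 39.7 kcal/mol in free energy (low modes after Grimme, 1 atm) above the reactant at its lowest located minimum at ωB97M-V/def2-TZVP//B3LYP-D3(BJ)/def2-SVP in the gas phase. The other standard state gives a barrier of 40.2 kcal/mol in free energy (harmonic, 1 M) above the reactant at its lowest located minimum at ωB97M-V/def2-TZVP//B3LYP-D3(BJ)/def2-SVP in the gas phase, and with the low modes after Grimme it gives a barrier of 39.7 kcal/mol in free energy (low modes after Grimme, 1 M) above the reactant at its lowest located minimum at ωB97M-V/def2-TZVP//B3LYP-D3(BJ)/def2-SVP in the gas phase.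

The starting point of the count is a choice as well. Counted from the minimum at the reactant end of the path, the calculation yields a barrier of 40.0 kcal/mol in electronic energy above the minimum at the reactant end of the path at ωB97M-V/def2-TZVP//B3LYP-D3(BJ)/def2-SVP in the gas phase.

At the other end of the step, the two sides are separated by a 9.8 kcal/mol reaction energy in electronic energy between the separate, relaxed molecules of the two sides at ωB97M-V/def2-TZVP//B3LYP-D3(BJ)/def2-SVP in the gas phase. The blind forecast of -1.0 kcal/mol for the reaction energy in electronic energy between the separate, relaxed molecules of the two sides at ωB97M-V/def2-TZVP//B3LYP-D3(BJ)/def2-SVP in the gas phase came out 10.8 kcal/mol too low.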